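Notes to self on this one step. The forecaster could see the drawn structures, the bonds that change, the level and the medium, and nothing computed: no energy, no length, no bond order. The step as drawn: `F/[C:7]([C:3](c1ccccc1)=[CH2:8])=[CH:5]/[CH3:6]>>F/[C:7](=[C:3](\c1ccccc1)[CH3:8])[CH:5]=[CH2:6]`. The step drawn here, read from left to right, is a [1,5]-sigmatropic hydrogen shift.

Read along the chain first. C8 is a terminal methylene carbon, doubly bonded to C3. C3 carries the phenyl group and is singly bonded to C7. C7 carries the fluorine and is doubly bonded to C5. C5 carries C6, a methyl carbon, and H6 is one of the hydrogens on C6. So the chain runs over five carbons, with C6 at one end and C8 at the other. In the product, the former H6 sits on C8, which is now the methyl carbon, and C6 is a methylene end. H6-C6 breaks and H6-C8 forms. Along the chain, C3-C8 drops to a single bond, C7-C3 rises to a double bond, C5-C7 drops to a single bond and C6-C5 rises to a double bond. The phenyl group and the fluorine stay on their carbons.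

The forecaster pictured H6 handed from C6 to C8 in one move, with the double bonds shifting in register. The forecaster reasoned that the barrier would come from the hydrogen passing through a geometry with it bonded to both end carbons at once. The forecaster judged that the phenyl group on C3 would lower the barrier slightly through conjugation. It judged that the fluorine on C7 would have little effect on the barrier. The forecaster assumed that counting from the most stable form of the reactant would add to the apparent barrier. The forecaster expected the step to be close to thermoneutral, perhaps a little downhill. That should place the transition state centrally. The breaking H6-C6 should be marginally shorter there than the forming H6-C8.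

Now the calculation, geometry before energy. The saddle point has a single imaginary frequency of 1628i cm-1. On the breaking side, the calculation has H6-C6 measuring 1.10 Å at the reactant end of the path and H6-C6 measuring 1.43 Å at the transition state. The forecast of 1.40 Å for H6-C6 came out 0.03 Å too short, which counts as a hit. On the forming side, the path has H6-C8 measuring 1.10 Å at the product end of the path and H6-C8 measuring 1.42 Å at the transition state. The forecast of 1.45 Å for H6-C8 came out 0.03 Å too long, which counts as a hit.

Next, the yardstick for the bonds: by bond order is meant the Wiberg bond order in the IAO basis, by charge the IAO charge, at B3LYP-D3(BJ)/def2-SVP. Along the carbon chain there is a C6-C5 bond order of 1.37 at the transition state and a C7-C3 bond order of 1.34. Its other two bonds come with a C5-C7 bond order of 1.45 and a C3-C8 bond order of 1.34. For the hydrogen itself, H6-C8 has made 49% of its change in bond order, and H6-C6 has made 52% of its change in bond order. On average the two forming and breaking bonds stand at 51% of their change in bond order, with a synchronicity of 0.97 at the transition state. The blind forecast that the transition state would be central holds: the transition state is central. The path has a single stage.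

Now the energies. Unless the sentence names something else, read every energy as electronic energy at ωB97M-V/def2-TZVP on geometries from B3LYP-D3(BJ)/def2-SVP in the gas phase and every barrier as measured from the reactant at its lowest located minimum. Between the two ends of the step the calculation has a reaction energy of -0.5 kcal/mol between the reactant and the product, each at its lowest located minimum, in electronic energy at ωB97M-V/def2-TZVP//B3LYP-D3(BJ)/def2-SVP in the gas phase. A polar continuum gets one check: going from the gas phase to the SMD (solvation model based on density) continuum model of acetonitrile at B3LYP-D3(BJ)/def2-SVP, in electronic energy, moves the barrier, counted from the reactant at its lowest located minimum, by 0.8 kcal/mol: the two values count as about the same. For the climb to the saddle point, keeping the structures of the saddle point and of the minima on both sides as B3LYP-D3(BJ)/def2-SVP gave them, the barrier in electronic energy above the reactant at its lowest located minimum in the gas phase is 34.0 kcal/mol at B3LYP-D3(BJ)/def2-SVP, 38.3 kcal/mol at M06-2X/def2-TZVP, 32.3 kcal/mol at PBE0-D3(BJ)/def2-SVP, 36.6 kcal/mol at ωB97X-D/def2-SVP and 38.6 kcal/mol at ωB97M-V/def2-TZVP. The blind forecast of 36.0 kcal/mol for the barrier in electronic energy above the reactant at its lowest located minimum at ωB97M-V/def2-TZVP//B3LYP-D3(BJ)/def2-SVP in the gas phase came out 2.6 kcal/mol too low.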